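Look at what has to happen in `C/[C:4]([CH3:1])=[C:5](\Oc1ccccc1)[CH:7]=[O:8]>>C[C:4](=[CH2:1])/[C:5](Oc1ccccc1)=[CH:7]\[OH:8]`: H1-O8 forms and H1-C1 breaks. As drawn, from left to right, this step is a [1,5] sigmatropic shift of hydrogen from a methyl group, cis to the carbonyl group, to the oxygen of an enone or enal, giving a dienol. The chain between those two atoms runs C1, C4, C5, C7, O8, and H1 has to travel from one end of it to the other. The bonds along the chain swap as well. C1-C4 rises to a double bond. C4-C5 drops to a single bond. C5-C7 rises to a double bond. C7-O8 drops to a single bond. The phenoxy group on C5 and the other methyl group on C4 stay attached.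

The drawing leaves three things open for anyone planning around this step. How high is the barrier? From which point is it counted? Does the number move when the energy method changes on the same structures?

For the figures here, barriers are counted from the reactant at its lowest located minimum; unless something else is named they are given in electronic energy, in the gas phase, at ωB97M-V/def2-TZVP//B3LYP-D3(BJ)/def2-SVP. In the calculation, the saddle point carries a 31.6 kcal/mol barrier in electronic energy above the reactant at its lowest located minimum at ωB97M-V/def2-TZVP//B3LYP-D3(BJ)/def2-SVP in the gas phase.

Now the starting point. The path has its own end point on the reactant side, and that gives a second place to start the count. From there, the same saddle point carries a 31.5 kcal/mol barrier in electronic energy above the minimum at the reactant end of the path at ωB97M-V/def2-TZVP//B3LYP-D3(BJ)/def2-SVP in the gas phase.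

Next comes the level of theory. The structures stay fixed here, and only the energy method is swapped. Level after level on the same structures (the saddle point and the minima on both sides, from B3LYP-D3(BJ)/def2-SVP), the barrier in electronic energy above the reactant at its lowest located minimum in the gas phase reads 29.3 kcal/mol at B3LYP-D3(BJ)/def2-SVP, 30.1 kcal/mol at B3LYP-D3(BJ)/def2-TZVP, 31.3 kcal/mol at M06-2X/6-311+G(d,p), 31.8 kcal/mol at ωB97X-D/def2-TZVP and 31.6 kcal/mol at ωB97M-V/def2-TZVP.

Each swap can also be read against the level that produced the geometry. The basis set comes up for inspection with the functional kept. Going from B3LYP-D3(BJ)/def2-SVP to B3LYP-D3(BJ)/def2-TZVP//B3LYP-D3(BJ)/def2-SVP, in electronic energy in the gas phase, moves the barrier, counted from the reactant at its lowest located minimum, by 0.8 kcal/mol, which counts as about the same. Two other functionals come next. Going from B3LYP-D3(BJ)/def2-SVP to M06-2X/6-311+G(d,p)//B3LYP-D3(BJ)/def2-SVP, in electronic energy in the gas phase, raises the barrier, counted from the reactant at its lowest located minimum, by 2.0 kcal/mol. Going from B3LYP-D3(BJ)/def2-SVP to ωB97X-D/def2-TZVP//B3LYP-D3(BJ)/def2-SVP, in electronic energy in the gas phase, raises the barrier, counted from the reactant at its lowest located minimum, by 2.5 kcal/mol.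

Where does the step lead? It ends at the dienol `C=C(C)/C(=C\O)Oc1ccccc1`. The step has a reaction energy in electronic energy between the minima at the two ends of the path at B3LYP-D3(BJ)/def2-SVP in the gas phase that comes to 12.5 kcal/mol. The step also has a reaction energy in electronic energy between the minima at the two ends of the path at ωB97M-V/def2-TZVP//B3LYP-D3(BJ)/def2-SVP in the gas phase that comes to 10.6 kcal/mol.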